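The forecaster thought at once of a four-membered ring closing from two double bonds. Let us put the structures on the board and go along with it. We have `N[CH:5]=[O:1]` and `N[N:3]=[C:7]=O`, and the ring we are heading for is `N[N:3]1[C:7](=O)[O:1][CH:5]1N`. To fix names, partner A is `N[CH:5]=[O:1]`, which bears O1 and C5, and partner B is `N[N:3]=[C:7]=O`, which bears N3 and C7. Two new bonds are needed: C7-O1 forms and N3-C5 forms. The four labelled atoms make up the ring, and the carbonyl oxygen on C7 stays outside it.

Now the forecaster's reasoning on the two lengths. The forecaster reasoned that O1 would be the best nucleophilic site of its molecule, because the amino group on C5 should push electron density toward that oxygen. It reasoned that C7, flanked by two heteroatoms, should be the most electrophilic site of the other molecule. On the other side of the ring the forecaster judged that N3 would be a weak nucleophile, and that C5 would be a poor electrophile. So it expected the oxygen-to-carbon contact to be the shorter one at the saddle point, and it expected the nitrogen-to-carbon contact to be still long.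

Then the height and the position. The forecaster argued that two strong pi systems would have to be given up, and that the small ring would pay back little for them. It expected the step to be at best thermoneutral and probably uphill. From that it inferred that the transition state should lie late on the path. It also thought that the approach through a small ring would add to the cost, so the barrier should come out high.

What does the calculation give us? We start with geometry. The saddle point has a single imaginary frequency of 283i cm-1, and it shows lengths of 2.24 Å for N3-C5 and 1.64 Å for C7-O1 at the transition state. For reference, the closed ring has an N3-C5 distance of 1.48 Å at the product end of the path and a C7-O1 distance of 1.39 Å. We want to know how far each bond has come, and for that we need a convention: by bond order is meant the Wiberg bond order in the IAO basis, by charge the IAO charge, at B3LYP-D3(BJ)/def2-SVP. With that settled, the bond order of C7-O1 at the transition state, 0.55, is larger than that of N3-C5, 0.19. As a fraction of the way, C7-O1 has made 57% of its change in bond order at the transition state, while N3-C5 has made 21% of its change in bond order. On average, the two forming bonds have made 39% of their change in bond order on average. As for the course of events, the path runs in one stage, and along the path C7-O1 changes before N3-C5.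

Now we need energies, and again a convention comes with them: unless something else is named, an energy here is an electronic energy at M06-2X/def2-TZVP on geometries from B3LYP-D3(BJ)/def2-SVP in the gas phase, and a barrier is counted from the separated molecules. The calculation gives a 20.3 kcal/mol barrier in electronic energy above the separated molecules at M06-2X/def2-TZVP//B3LYP-D3(BJ)/def2-SVP in the gas phase. We can also ask where the cost sits between the two molecules. Here the 6.1 kcal/mol of electronic energy to distort partner A, the 35.5 kcal/mol of electronic energy to distort partner B and the electronic interaction energy of -23.4 kcal/mol between them add up to the barrier of 18.2 kcal/mol in electronic energy above the separated molecules at B3LYP-D3(BJ)/def2-SVP in the gas phase.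

That leaves the four guesses, one at a time. On the nitrogen-to-carbon contact, the blind forecast of 2.02 Å for N3-C5 at the transition state came out 0.22 Å too short. On the oxygen-to-carbon contact, the forecast of 1.72 Å for C7-O1 came out 0.08 Å too long, which counts as a hit. On where the saddle point lies along the path, the blind forecast that the transition state would be late does not hold: this is an early transition state. And on the height, the blind forecast of 34.0 kcal/mol for the barrier in electronic energy above the separated molecules at M06-2X/def2-TZVP//B3LYP-D3(BJ)/def2-SVP in the gas phase came out 13.7 kcal/mol too high.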